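`C[CH:8]=[N+:3]=[N-:7].C[C:6](C)=[CH:4]C1OCCO1`

Two bonds have to be made, C8-C6 and N7-C4, and the drawing is the only evidence so far: `C[CH:8]=[N+:3]=[N-:7].C[C:6](C)=[CH:4]C1OCCO1>>C[C@H:8]1[N:3]=[N:7][C@H:4](C2OCCO2)[C:6]1(C)C`. C8-N3 drops to a single bond. C6-C4 drops to a single bond as well. No bond is drawn as breaking outright, and no atom leaves either molecule.

Take nothing on trust and check the atoms one at a time. C8 carries one methyl group and one hydrogen, and it is doubly bonded to N3, which bears the formal positive charge, while N7 at the outer end bears the formal negative charge. C6 carries two methyl groups. C4 carries one hydrogen and a five-membered ring with two oxygen atoms in it, and it is doubly bonded to C6. So the new bonds join C8 to the carbon with the two methyl groups and N7 to the carbon bearing that ring. In the product as drawn, C8, N3, N7, C4 and C6 make up a ring of five atoms, and both formal charges are gone.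

The step drawn here, read from left to right, is a 1,3-dipolar cycloaddition of a diazo compound to an alkene.

A drawing carries no energies, and a sceptic wants every term pinned down before accepting a single number. The level is B3LYP-D3(BJ)/def2-SVP in the gas phase, the energies are given in electronic energy and a barrier is counted from the complex of the two partners, unless something else is named. By bond order is meant the Wiberg bond order in the IAO basis, by charge the IAO charge.

How far apart do C8 and C6 stand, and N7 and C4, at the opening point of the stretch in which these bonds change? The point at 2% of the stretch of the path in which the bonds change has an electronic energy at B3LYP-D3(BJ)/def2-SVP in the gas phase of 9.1 kcal/mol above the complex of the two partners, with 2.69 Å for C8-C6 (bond order 0.06), 2.63 Å for N7-C4 (0.05).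

Where does the transition state lie on the stretch in which C8-C6 and N7-C4 change? The transition state lies at 38% of the stretch of the path in which the bonds change.

How high must the atoms C8, C6, N7 and C4 climb to reach it? The climb comes out as an 18.1 kcal/mol barrier in electronic energy above the complex of the two partners at B3LYP-D3(BJ)/def2-SVP in the gas phase. Beside it stands a 19.6 kcal/mol barrier in electronic energy above the complex of the two partners at ωB97M-V/def2-TZVP//B3LYP-D3(BJ)/def2-SVP in the gas phase.

How far have C8-C6 and N7-C4 come at the transition state? At the transition state the two forming bonds stand, on average, at 33% of their change in bond order; under 40% counts as early and over 60% as late, so it is early; the per cent of the stretch measures something else, the place on the way. The path runs in one stage.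

Beyond the transition state, what lengths and bond orders do C8-C6 and N7-C4 show? The point at 76% of the stretch of the path in which the bonds change has an electronic energy at B3LYP-D3(BJ)/def2-SVP in the gas phase of 1.7 kcal/mol below the complex of the two partners, with 1.77 Å for C8-C6 (bond order 0.84), 1.95 Å for N7-C4 (0.71). At 76% of that stretch the path is not yet at its end: the energy there lies 26.0 kcal/mol above the minimum at the product end of the path. The computed step carries a reaction energy of -27.7 kcal/mol in electronic energy between the minima at the two ends of the path at B3LYP-D3(BJ)/def2-SVP in the gas phase. This step's reaction energy is better taken from ωB97M-V/def2-TZVP, which on the same geometries gives -36.3 kcal/mol.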